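Start with what is drawn: `CC(=O)O/[C:1]([C:4](C)=[O:9])=[C:7](\C)[CH3:5]>>CC(=O)O/[C:1](=[C:4](\C)[OH:9])[C:7](C)=[CH2:5]`. C1 carries the oxygen of an acetate ester and is joined to the ketone carbon C4, which bears a methyl group and O9. C7 bears two methyl groups, and one of them is C5, the carbon that holds H5. What has to change? H5-C5 breaks and H5-O9 forms. C5-C7 rises to a double bond and C1-C4 rises to a double bond, while C7-C1 drops to a single bond and C4-O9 drops to a single bond.

As drawn, from left to right, this step is a [1,5] sigmatropic shift of hydrogen from a methyl group, cis to the carbonyl group, to the oxygen of an enone or enal, giving a dienol.

What would one expect of this from the structures alone? The forecaster reasoned that an uncatalysed move of hydrogen from carbon to oxygen within one molecule should be slow. It thought the hydrogen would have to travel far and both pi systems would have to twist. The forecaster judged that the methyl group on C7 and the ester oxygen on C1 would do little for a largely neutral migration. For the whole step, the forecaster reasoned that a ketone conjugated with a carbon-carbon double bond should be a favourable start. It expected the enol to lie above its ketone, and it expected the new conjugated diene to win back some of that. The forecaster concluded that the step should be uphill on balance.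

What has to be known now is the height of the saddle point, and the terms need fixing: barriers are counted from the reactant at its lowest located minimum; unless something else is named they are given in electronic energy, in the gas phase, at ωB97M-V/def2-TZVP//B3LYP-D3(BJ)/def2-SVP. The calculation gives a barrier of 31.8 kcal/mol in electronic energy above the reactant at its lowest located minimum at ωB97M-V/def2-TZVP//B3LYP-D3(BJ)/def2-SVP in the gas phase.

The blind forecast of 38.0 kcal/mol for the barrier in electronic energy above the reactant at its lowest located minimum at ωB97M-V/def2-TZVP//B3LYP-D3(BJ)/def2-SVP in the gas phase was 6.2 kcal/mol too high.

Is the bare electronic energy the quantity to quote? Zero-point motion is the first thing to ask about. Here the saddle point sits at a barrier of 29.1 kcal/mol in electronic energy with zero-point energy above the reactant at its lowest located minimum at ωB97M-V/def2-TZVP//B3LYP-D3(BJ)/def2-SVP in the gas phase. The enthalpy of activation is the enthalpy of the saddle point minus that of the reactant, with vibrational and thermal terms counted and entropy left out. For this step the figure is a barrier of 28.4 kcal/mol in enthalpy above the reactant at its lowest located minimum at ωB97M-V/def2-TZVP//B3LYP-D3(BJ)/def2-SVP in the gas phase. Free energy needs a standard state, and the choice has to be named. One choice yields a barrier of 30.5 kcal/mol in free energy (harmonic, 1 atm) above the reactant at its lowest located minimum at ωB97M-V/def2-TZVP//B3LYP-D3(BJ)/def2-SVP in the gas phase. The other yields a barrier of 30.5 kcal/mol in free energy (harmonic, 1 M) above the reactant at its lowest located minimum at ωB97M-V/def2-TZVP//B3LYP-D3(BJ)/def2-SVP in the gas phase. The low modes deserve a second look. Their other treatment offers a barrier of 29.9 kcal/mol in free energy (low modes after Grimme, 1 atm) above the reactant at its lowest located minimum at ωB97M-V/def2-TZVP//B3LYP-D3(BJ)/def2-SVP in the gas phase. The second standard state offers a barrier of 29.9 kcal/mol in free energy (low modes after Grimme, 1 M) above the reactant at its lowest located minimum at ωB97M-V/def2-TZVP//B3LYP-D3(BJ)/def2-SVP in the gas phase.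

One last check concerns the zero. The minimum at which the path itself begins is a starting point of its own. Its figure is a barrier of 31.8 kcal/mol in electronic energy above the minimum at the reactant end of the path at ωB97M-V/def2-TZVP//B3LYP-D3(BJ)/def2-SVP in the gas phase.

Where does the step lead? The step carries a 12.6 kcal/mol reaction energy in electronic energy between the minima at the two ends of the path at ωB97M-V/def2-TZVP//B3LYP-D3(BJ)/def2-SVP in the gas phase. The optimisation itself shows a 13.5 kcal/mol reaction energy in electronic energy between the minima at the two ends of the path at B3LYP-D3(BJ)/def2-SVP in the gas phase. The molecules show a 12.6 kcal/mol reaction energy in electronic energy between the separate, relaxed molecules of the two sides at ωB97M-V/def2-TZVP//B3LYP-D3(BJ)/def2-SVP in the gas phase.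

The blind forecast of 9.0 kcal/mol for the reaction energy in electronic energy between the separate, relaxed molecules of the two sides at ωB97M-V/def2-TZVP//B3LYP-D3(BJ)/def2-SVP in the gas phase was 3.6 kcal/mol too low.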